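`C[C:2]1=[CH:5][C@@H:9](c2ccncc2)[O:8]1`

A methyl group sits on C2 of the reactant `C[C:2]1=[CH:5][C@@H:9](c2ccncc2)[O:8]1`, and a pyridine ring sits on C9, attached through the ring carbon opposite its nitrogen atom. The molecule contains a four-membered ring of three carbon atoms and one oxygen atom. With the labels in place, `C[C:2]1=[CH:5][C@@H:9](c2ccncc2)[O:8]1`, this ring runs from C2 to C5, on to C9, on to O8 and back to C2. C2 and C5 are joined by the ring's one double bond, so C2 carries both the methyl group and the ring oxygen on a doubly bonded carbon. C5 carries one hydrogen and no other substituent. C9 is the one saturated ring atom: it bears a hydrogen and the pyridine ring, and it is the stereogenic centre of the molecule. The pyridine nitrogen stands outside the four-membered ring, and the molecule as drawn carries no formal charge.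

The whole change is `C[C:2]1=[CH:5][C@@H:9](c2ccncc2)[O:8]1>>C[C:2](/[CH:5]=[CH:9]/c1ccncc1)=[O:8]`. O8-C9 breaks, which opens the ring; O8-C2 rises to a double bond, C5-C9 rises to a double bond, and C2-C5 drops to a single bond. No pair of atoms that was unbonded in the reactant becomes bonded in the product. The product `C[C:2](=[O:8])/[CH:5]=[CH:9]/c1ccncc1` is an open-chain ketone with a carbon-carbon double bond next to its carbonyl group. The methyl group stays on C2, which is now the carbonyl carbon, with O8 as its oxygen. C5 keeps its hydrogen and links the carbonyl carbon to C9. The pyridine ring stays on C9, which keeps its hydrogen and is no longer a stereogenic centre. The alkene is drawn with the carbonyl group and the pyridine ring on opposite sides.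

54 reactions that we have computed ourselves make up a card of this reaction's class: each, as drawn, a four-electron ring opening of a 2H-oxete, each with a path that joins its two ends; all of them are computed here along the path that forms the new stereogenic double bond in the (E) form, start from a 2H-oxete with two groups, one of them a methyl group, and have 10 to 16 non-hydrogen atoms in all. At ωB97M-V/def2-TZVP//B3LYP-D3(BJ)/def2-SVP in the gas phase, all energies are electronic; a barrier counts from the minimum at the reactant end of the path. On the card the middle eight tenths of the barriers run from 18.9 kcal/mol to 26.8 kcal/mol, around a median of 24.9 kcal/mol. As an estimate for a member left out, the median of the others has a mean absolute error of 2.8 kcal/mol; for 56% of the members it lies within two kcal/mol. This reaction's own estimate, made without it, is 24.9 kcal/mol. Its calculated barrier is 23.8 kcal/mol. Against the card's middle eight tenths this barrier lies inside the span. The estimate missed by 1.1 kcal/mol, too high; that is smaller than the card's mean error of 2.8 kcal/mol. At the saddle point, O8-C9: between 1.96 Å and 2.07 Å in eight of ten of the card's reactions, 1.98 Å by the card's estimate, 1.97 Å in the calculation. Judged by how far the bond changes have come, the transition state is central.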